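`C[Se@:9](=[O:6])[CH2:3]/[CH:8]=[CH:7]/c1cccnc1`

Selenoxide shift, notes for later. Groups: Se9 carries a methyl group, the oxygen O6 and the methylene carbon C3. C3 is joined to C8, C8 is double-bonded to C7, and C7 bears a pyridine ring. So the oxygen and the ring-bearing alkene carbon sit at the two ends of a short chain through selenium. The step as drawn: `C[Se@:9](=[O:6])[CH2:3]/[CH:8]=[CH:7]/c1cccnc1>>C[Se:9][O:6][C@H:7](c1cccnc1)[CH:8]=[CH2:3]`

As drawn, from left to right, this step is a [2,3]-sigmatropic rearrangement of an allylic sulfoxide or selenoxide (the Mislow-Evans type).

Reading the drawing: C7-O6 forms and C3-Se9 breaks. C8-C3 rises to a double bond, C7-C8 drops to a single bond, and Se9-O6 drops to a single bond. At the transition state the reacting atoms form a ring of five atoms. In the product, selenium keeps its methyl group and is bound to O6, while C7 holds the oxygen, the pyridine ring and a vinyl group.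

From these structures the forecaster reasoned that no charges were separated and that no intermediate was involved. The cost of the climb should come mainly from bringing the oxygen over the allyl fragment and from partly losing a weak, long selenium-carbon bond. The forecaster thought the highly polarized selenium-oxygen bond would leave a nucleophilic oxygen and make the shift easier. For the overall energy, the forecaster argued that a strong carbon-oxygen bond and a high-energy selenoxide would make the rearrangement clearly downhill. Two features should temper that. The styrene-like conjugation of the reactant's double bond with the pyridine ring would be lost, and the product would end up with a less substituted terminal vinyl group. The forecaster judged that these costs would trim the energy released.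

Now the numbers. Unless something else is named, barriers are counted from the reactant at its lowest located minimum and given in electronic energy, in the gas phase, at ωB97M-V/def2-TZVP//B3LYP-D3(BJ)/def2-SVP. The calculation gives a barrier of 16.1 kcal/mol at ωB97M-V/def2-TZVP//B3LYP-D3(BJ)/def2-SVP in the gas phase, in electronic energy, above the reactant at its lowest located minimum. On the climb itself, the blind forecast of 15.0 kcal/mol for the barrier in electronic energy above the reactant at its lowest located minimum at ωB97M-V/def2-TZVP//B3LYP-D3(BJ)/def2-SVP in the gas phase proved 1.1 kcal/mol too low, which counts as a hit.

What about the starting point? A second zero is the end of the path itself, which carries a barrier of 16.1 kcal/mol at ωB97M-V/def2-TZVP//B3LYP-D3(BJ)/def2-SVP in the gas phase, in electronic energy, above the minimum at the reactant end of the path.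

Next, the level of theory. The barrier in electronic energy above the reactant at its lowest located minimum in the gas phase, always with the saddle point and the minima on both sides as optimised at B3LYP-D3(BJ)/def2-SVP, comes to 8.1 kcal/mol at B3LYP-D3(BJ)/def2-SVP, 10.7 kcal/mol at B3LYP-D3(BJ)/def2-TZVP, 13.4 kcal/mol at M06-2X/6-31G(d), 11.4 kcal/mol at PBE0-D3(BJ)/def2-SVP and 16.1 kcal/mol at ωB97M-V/def2-TZVP. Now the three shifts, one at a time. Going from B3LYP-D3(BJ)/def2-SVP to B3LYP-D3(BJ)/def2-TZVP//B3LYP-D3(BJ)/def2-SVP, in electronic energy in the gas phase, raises the barrier, counted from the reactant at its lowest located minimum, by 2.6 kcal/mol. Next, going from B3LYP-D3(BJ)/def2-SVP to PBE0-D3(BJ)/def2-SVP//B3LYP-D3(BJ)/def2-SVP, in electronic energy in the gas phase, raises the barrier, counted from the reactant at its lowest located minimum, by 3.3 kcal/mol. Third, going from B3LYP-D3(BJ)/def2-SVP to M06-2X/6-31G(d)//B3LYP-D3(BJ)/def2-SVP, in electronic energy in the gas phase, raises the barrier, counted from the reactant at its lowest located minimum, by 5.3 kcal/mol.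

Where does the step lead? The path shows a reaction energy of -12.3 kcal/mol at ωB97M-V/def2-TZVP//B3LYP-D3(BJ)/def2-SVP in the gas phase, in electronic energy, between the minima at the two ends of the path. It also shows a reaction energy of -13.8 kcal/mol at B3LYP-D3(BJ)/def2-SVP in the gas phase, in electronic energy, between the minima at the two ends of the path. The step has a reaction energy of -12.3 kcal/mol at ωB97M-V/def2-TZVP//B3LYP-D3(BJ)/def2-SVP in the gas phase, in electronic energy, between the reactant and the product, each at its lowest located minimum. The blind forecast of -9.0 kcal/mol for the reaction energy in electronic energy between the reactant and the product, each at its lowest located minimum at ωB97M-V/def2-TZVP//B3LYP-D3(BJ)/def2-SVP in the gas phase proved 3.3 kcal/mol too high.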